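In `CC(C)(C)[C@@H:5]1[CH:10]=[CH:7][CH2:3][CH:1]=[CH:8]1` a tert-butyl group and the hydrogen H5 sit on C5, and C3 is a methylene carbon that carries H3 and one further hydrogen. The reaction as drawn is `CC(C)(C)[C@@H:5]1[CH:10]=[CH:7][CH2:3][CH:1]=[CH:8]1>>CC(C)(C)[c:5]1[cH:10][cH:7][cH:3][cH:1][cH:8]1.[H][H]`. As drawn, from left to right, this step is a loss of dihydrogen from a cyclohexa-1,4-diene to an arene. The ring of the reactant has six carbons. C5 is bonded to C10 and C8, and C3 to C7 and C1, so two paths of ring atoms link the two saturated carbons: C10 and C7 on one side, C8 and C1 on the other. Each of those four ring atoms bears one hydrogen and no other group, and the tert-butyl group is the one substituent on the ring. The double bonds as drawn are C10-C7 and C1-C8; each has one end next to C5 and the other end next to C3. H5-C5 breaks and C3-H3 breaks, and H5-H3 forms, so the two hydrogens that leave come from C5 and C3 and depart as one molecule. Within the ring, C5-C10, C5-C8, C7-C3 and C3-C1, all single as drawn, gain double-bond character, and C10-C7 and C1-C8 drop in order. The bond from C5 to the tert-butyl group stays as drawn, and the further hydrogen on C3 stays in place. New in `CC(C)(C)[c:5]1[cH:10][cH:7][cH:3][cH:1][cH:8]1` is the benzene ring, with C5 bearing the tert-butyl group and no hydrogen and C3 bearing one hydrogen; beside it stands dihydrogen, `[H][H]`, held by the new H5-H3 bond. Both barriers are electronic energies in the gas phase, counted from the reactant at its lowest located minimum, on geometries from B3LYP-D3(BJ)/def2-SVP. From B3LYP-D3(BJ)/def2-SVP to ωB97M-V/def2-TZVP this step's barrier goes from 45.2 kcal/mol to 48.5 kcal/mol: by +3.3 kcal/mol. Over 73 steps of the class, computed alike, that change has a median of +3.6 kcal/mol; its middle eight tenths run from +3.2 kcal/mol to +4.0 kcal/mol: this step lies inside that span. Add the class's median to a barrier at B3LYP-D3(BJ)/def2-SVP: in eight of ten or more of these steps the sum lay within 0.4 kcal/mol of the barrier at ωB97M-V/def2-TZVP; on a next step of the class allow for as much. Tried on this step: 48.8 kcal/mol expected, 48.5 kcal/mol found at ωB97M-V/def2-TZVP: off by 0.3 kcal/mol, inside the allowance.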